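`COC/[N:2]=[CH:5]/[N-:4][N+:6]#[C:7]C`

Which atoms of this open-chain molecule join, and which bonds change as drawn? A methyl group sits on C7 and a methoxymethyl group on N2 in the reactant `COC/[N:2]=[CH:5]/[N-:4][N+:6]#[C:7]C`, and the product is `COC[n:2]1[c:7](C)[n:6][n:4][cH:5]1`. The step drawn here, read from left to right, is a ring closure of an N-imidoyl nitrile imine to a 4H-1,2,4-triazole. In the reactant, N2 is doubly bonded to C5, which bears one hydrogen and is singly bonded to N4. N4 carries a formal negative charge and is bonded to N6, which carries a formal positive charge and is triply bonded to C7. The product is an uncharged ring of five atoms, three of them nitrogen and two carbon. The one new bond is C7-N2, which closes the ring. No bond is lost outright. C5-N2 drops to a single bond, N4-C5 rises to a double bond, and C7-N6 is triple as drawn in the reactant and double as drawn in the product. The geometries come from B3LYP-D3(BJ)/def2-SVP and stay the same at both levels; each reaction energy is taken between the reactant and the product, each at its lowest located minimum; all energies are electronic energies in the gas phase. The reaction energy of this step is -54.6 kcal/mol at B3LYP-D3(BJ)/def2-SVP, -52.8 kcal/mol at B3LYP-D3(BJ)/def2-TZVP, a shift of +1.8 kcal/mol. For this class (33 counted steps), shifts run from +1.0 kcal/mol to +2.2 kcal/mol in eight cases of ten, with a median of +1.2 kcal/mol; this step, one of those counted, lies inside that span. On a further step of the class, its reaction energy at B3LYP-D3(BJ)/def2-SVP plus 1.2 kcal/mol stands for the one at B3LYP-D3(BJ)/def2-TZVP, with a margin of 1.0 kcal/mol, that span's farthest reach from its median; the margin is on the shift between the two levels alone, not on how accurate either level is. For this step the rule yields -54.6 kcal/mol plus 1.2 kcal/mol, that is -53.4 kcal/mol, where B3LYP-D3(BJ)/def2-TZVP gives -52.8 kcal/mol, a gap of 0.6 kcal/mol, inside the margin. On the same geometries the more reliable ωB97M-V/def2-TZVP gives this step a reaction energy of -61.4 kcal/mol.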